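On seeing `[H]/N=[CH:8]\[NH:2]C.CO[C:6](C)=[CH2:5]>>[H]/N=[CH:8]\[CH2:5][C:6](C)(OC)[NH:2]C`, the forecaster thought at once of a single bond being added across a double bond. Partner A is `[H]/N=[CH:8]\[NH:2]C`, which bears N2 and C8, and partner B is `[CH2:5]=[C:6](C)OC`, which bears C5 and C6. Let us read the drawing together before we go on. N2 stands between C8 and a methyl group, and C8 carries a double bond to the other nitrogen. C6 bears a methyl group and a methoxy group, and C5 is the methylene end of its double bond. In the product C8 is joined to C5 and N2 is joined to C6. So C5-C8 forms, C6-N2 forms, N2-C8 breaks, and C6-C5 drops to a single bond. At the transition state C5, C6, N2 and C8 form a ring of four atoms.

The forecaster expected such an exchange through a small ring to be electronically disfavoured. The forecaster reasoned that polarisation on both partners should soften the barrier. The forecaster argued that C5 would attack C8 as a nucleophile. The forecaster thought that C6 would build positive character, stabilised by the methoxy oxygen and the methyl group. The imine nitrogen should accept electron density from the attack on C8, and N2 should offer its lone pair to C6. The forecaster reasoned that the gas phase would give no stabilisation to that separation of charge, so the barrier should get no help from the medium. The forecaster pictured C5-C8 as only partly made at the saddle point. The forecaster pictured N2-C8 as stretched beyond a normal bond, with N2 sliding from C8 toward C6. The forecaster judged that making and breaking should have come equally far, and the transition state should then be central.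

Now we turn to the calculation. Along the path the bonds change in one stage. We start with the bond that breaks, and we take it from the beginning of the path. The calculation has N2-C8 measuring 1.37 Å at the reactant end of the path. Next we meet N2-C8 measuring 1.55 Å at the transition state, and the forecast of 1.95 Å for N2-C8 came out 0.40 Å too long.

Now the carbon-carbon bond, which we read from its finished form backwards. The new bond settles with C5-C8 measuring 1.51 Å at the product end of the path. The saddle point has C5-C8 measuring 1.74 Å at the transition state. The forecast of 2.10 Å for C5-C8 came out 0.36 Å too long. The remaining new bond shows C6-N2 measuring 2.06 Å and then C6-N2 measuring 1.46 Å at the product end of the path.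

One convention before we go on: the charges are IAO charges and the bond orders are of Wiberg's kind, in the IAO basis, at B3LYP-D3(BJ)/def2-SVP. The saddle point carries a bond order of 0.69 for C5-C8 at the transition state, a bond order of 0.38 for C6-N2 and a bond order of 0.81 for N2-C8. What was drawn as a double bond carries a bond order of 1.13 for C6-C5. How far has each bond come? C5-C8 stands at 68% of its change in bond order, C6-N2 stands at 38% of its change in bond order and N2-C8 stands at 32% of its change in bond order. So making is ahead of breaking, against the forecaster's guess that the two would have come equally far. The three forming and breaking bonds have made 46% of their change in bond order on average, and the blind forecast that the transition state would be central holds: this is a central transition state. Inside that frame, at the transition state, C6-N2 is less advanced than C5-C8, and C5-C8 is further along than N2-C8 at the transition state. Along the path C5-C8 changes before N2-C8.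

Does charge pass between the two partners? Partner B has given up 0.22 e of charge at the transition state, and partner A has taken up 0.22 e of charge at the transition state. On the board we can follow one atom as well, which shows C6 with a charge of 0.22 e at the reactant end of the path and then C6 with a charge of 0.33 e at the transition state.

We now come to energies: unless something else is named, an energy here is an electronic energy at ωB97M-V/def2-TZVP on geometries from B3LYP-D3(BJ)/def2-SVP in the gas phase, and a barrier is counted from the complex of the two partners. Bringing partner A into its shape takes an electronic distortion energy of partner A of 43.9 kcal/mol at B3LYP-D3(BJ)/def2-SVP in the gas phase. Partner B takes an electronic distortion energy of partner B of 19.3 kcal/mol at B3LYP-D3(BJ)/def2-SVP in the gas phase. Against these stands an electronic interaction energy of -7.8 kcal/mol between the two distorted partners at the transition state at B3LYP-D3(BJ)/def2-SVP in the gas phase. The step as a whole carries a reaction energy in electronic energy between the minima at the two ends of the path at ωB97M-V/def2-TZVP//B3LYP-D3(BJ)/def2-SVP in the gas phase that comes to 2.2 kcal/mol. How high is the saddle point? On the geometries optimised at B3LYP-D3(BJ)/def2-SVP, the saddle point's and those of the minima on both sides, the barrier in electronic energy above the complex of the two partners in the gas phase comes to 62.8 kcal/mol at B3LYP-D3(BJ)/def2-SVP, 64.8 kcal/mol at M06-2X/def2-TZVP and 63.9 kcal/mol at ωB97M-V/def2-TZVP. The blind forecast of 38.0 kcal/mol for the barrier in electronic energy above the complex of the two partners at ωB97M-V/def2-TZVP//B3LYP-D3(BJ)/def2-SVP in the gas phase came out 25.9 kcal/mol too low.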